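Start with what is drawn. The dipole `C[N-:4][N+:9]#[C:1]C(F)(F)F` carries a trifluoromethyl group on C1 and a methyl group on N4, with N9 between them bearing the formal positive charge and N4 the negative one. The alkene `[CH2:2]=[CH:6]C(=O)OC` has the methyl ester on C6, while C2 is a plain methylene end. In the product `COC(=O)[C@@H:6]1[CH2:2][N:4](C)[N:9]=[C:1]1C(F)(F)F` a new bond C1-C6 forms and a new bond N4-C2 forms. That puts the ester-bearing carbon next to the carbon with the trifluoromethyl group. The reacting atoms make a ring of five atoms at the transition state, and the acrylate is s-cis there.

The forecaster reasoned that the trifluoromethyl group would make C1 the electrophilic end of the dipole. It mistook C2, which is itself the electrophilic end of this alkene, for the natural partner for such an end, and so reasoned that joining C1 to C6 should be the mismatched pairing. The forecaster thought that this kind of dipole would need little distortion, so the climb was expected to stay small even for the supposed mismatch. For the overall energy, the forecaster argued that pi bonding would be traded for new sigma bonds and a ring, which should release a great deal of energy.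

Now to the numbers, and a convention comes before them: the level is ωB97M-V/def2-TZVP//B3LYP-D3(BJ)/def2-SVP in the gas phase and the energies are given in electronic energy, unless something else is named; a barrier is counted from the separated molecules. For this saddle point the calculation finds a 2.7 kcal/mol barrier in electronic energy above the separated molecules at ωB97M-V/def2-TZVP//B3LYP-D3(BJ)/def2-SVP in the gas phase. On the height of the climb, the blind forecast of 12.0 kcal/mol for the barrier in electronic energy above the separated molecules at ωB97M-V/def2-TZVP//B3LYP-D3(BJ)/def2-SVP in the gas phase was 9.3 kcal/mol too high. The product side comes with a reaction energy in electronic energy between the separate, relaxed molecules of the two sides at ωB97M-V/def2-TZVP//B3LYP-D3(BJ)/def2-SVP in the gas phase that comes to -72.5 kcal/mol. The blind forecast of -54.0 kcal/mol for the reaction energy in electronic energy between the separate, relaxed molecules of the two sides at ωB97M-V/def2-TZVP//B3LYP-D3(BJ)/def2-SVP in the gas phase was 18.5 kcal/mol too high.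

The same saddle point can be quoted in other kinds of energy. With the vibrations counted in, going from electronic energy to electronic energy with zero-point energy at B3LYP-D3(BJ)/def2-SVP in the gas phase raises the barrier, counted from the separated molecules, by 1.1 kcal/mol. The enthalpy of activation is the difference in heat content between the transition state and the starting molecules, thermal energy included. For this step, going from electronic energy to enthalpy at B3LYP-D3(BJ)/def2-SVP in the gas phase moves the barrier, counted from the separated molecules, by 0.6 kcal/mol, which counts as about the same. The free energy is another matter: going from electronic energy to free energy (harmonic, 1 atm) at B3LYP-D3(BJ)/def2-SVP in the gas phase raises the barrier, counted from the separated molecules, by 14.9 kcal/mol. The result of that correction is a 17.6 kcal/mol barrier in free energy (harmonic, 1 atm) above the separated molecules at ωB97M-V/def2-TZVP//B3LYP-D3(BJ)/def2-SVP in the gas phase. When the low modes are handled after Grimme, the computed value is an 18.0 kcal/mol barrier in free energy (low modes after Grimme, 1 atm) above the separated molecules at ωB97M-V/def2-TZVP//B3LYP-D3(BJ)/def2-SVP in the gas phase. The standard state is the last choice, and with the harmonic treatment it leaves a 15.7 kcal/mol barrier in free energy (harmonic, 1 M) above the separated molecules at ωB97M-V/def2-TZVP//B3LYP-D3(BJ)/def2-SVP in the gas phase.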